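Let us put the step on the board and read it from left to right: `C[CH:9]=[N+:7]=[N-:4].COC(=O)[C:5]#[N:8]>>COC(=O)[C:5]1=[N:8][N:4]=[N:7][C@@H:9]1C`. Two new bonds have to be made, C9-C5 and N4-N8. C9-N7 drops to a single bond, and C5-N8 drops to a double bond.

Take the partners one at a time. In `C[CH:9]=[N+:7]=[N-:4]` we have a chain of three atoms, C9, N7 and N4, with a methyl group and a hydrogen on C9 and N4 at the other end. In `COC(=O)[C:5]#[N:8]` C5 carries the ester group and is joined to N8 by a triple bond. The two ends of the chain are the atoms that find new partners: C9 goes to C5, and N4 goes to N8. On the right of the arrow stands `COC(=O)[C:5]1=[N:8][N:4]=[N:7][C@@H:9]1C`, a ring of five atoms, with C5, N8, N4, N7 and C9 in that order around it. The ester group stays on C5, the methyl group stays on C9, and N7 sits between C9 and N4 in both drawings.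

The step drawn here, read from left to right, is a 1,3-dipolar cycloaddition of a diazo compound to a nitrile.

Now we agree on how to read the calculation. Unless something else is named, an energy here is an electronic energy at B3LYP-D3(BJ)/def2-SVP in the gas phase, and a barrier is counted from the complex of the two partners. Bond orders are Wiberg bond orders in the IAO basis.

Our attention goes to two atom pairs: C9 with C5, and N4 with N8. Somewhere between the two drawings lies a transition state, and there the reacting atoms form a ring of five atoms. Where on the way does it lie? The transition state comes at 38% of the stretch of the path in which the bonds change. We look at C9-C5 and N4-N8 at that point. At 38% of the stretch of the path in which the bonds change the electronic energy at B3LYP-D3(BJ)/def2-SVP in the gas phase is 14.5 kcal/mol above the complex of the two partners, with C9-C5 at 2.02 Å (bond order 0.41), N4-N8 at 2.46 Å (0.22).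

How high is the climb to it? The calculation finds a 14.5 kcal/mol barrier in electronic energy above the complex of the two partners at B3LYP-D3(BJ)/def2-SVP in the gas phase. Right beside it we write a 15.3 kcal/mol barrier in electronic energy above the complex of the two partners at ωB97M-V/def2-TZVP//B3LYP-D3(BJ)/def2-SVP in the gas phase.

Now we set the two new bonds against each other. Do C9-C5 and N4-N8 change together, or one after the other? Along the path N4-N8 lags behind C9-C5. C9-C5 reaches half of its change at 43% of the stretch of the path in which the bonds change, and N4-N8 reaches half of its change at 64% of that stretch. Along the path the bonds change in one stage.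

We turn once again to C9-C5 and N4-N8, the two bonds that close the ring. At 97% of the stretch of the path in which the bonds change the electronic energy at B3LYP-D3(BJ)/def2-SVP in the gas phase is 7.9 kcal/mol below the complex of the two partners, with C9-C5 at 1.51 Å (bond order 0.96), N4-N8 at 1.59 Å (0.90). At 97% of that stretch the path is not yet at its end: the energy there lies 4.2 kcal/mol above the minimum at the product end of the path. The step comes out with a -12.1 kcal/mol reaction energy in electronic energy between the minima at the two ends of the path at B3LYP-D3(BJ)/def2-SVP in the gas phase.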